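Notes on one ring closure, for later use. Start with what the forecaster could see, and what not: it had the two structures, the bond that changes, the level, the medium and the question, and it had no number from the calculation. The reaction as drawn is `Cc1cc(-c2ccccc2F)c[c:9]([N:3]=[N+:1]=[N-:5])[n:4]1>>Cc1cc(-c2ccccc2F)c[c:9]2[n:3][n:1][n:5][n:4]12`. As drawn, from left to right, this step is an azide-tetrazole ring closure.

First, the drawing. On the left, a six-membered ring holds N4 and C9 side by side, and C9 carries the azide chain. Counting outward along that chain, N3 is bonded to C9, N1 sits in the middle and N5 is the free end. The ring also has a methyl group on the other carbon next to N4 and a fluorophenyl group on the carbon across from N4. The right-hand structure has a five-membered ring fused to the six-membered ring. On that side C9, N3, N1, N5 and N4 are the atoms of the new ring. N4-N5 is the new bond, and no bond is drawn as breaking.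

Now the forecast. The forecaster reasoned that N4 would act as a decent nucleophile toward N5. The forecaster thought the closure would cost mainly an electronic reorganisation and the bending of the azide from linear toward the angle of the ring. The forecaster expected the methyl group to push a slight electron donation into the ring. The forecaster judged that the fluorophenyl group would affect the energetics only marginally. The forecaster inferred a figure for the barrier from these costs. The forecaster expected the forming bond to be long at the transition state, since the motion there should be mostly bending of the azide with only partial bond formation. The forecaster concluded that the azide would still be remote from its final geometry and that the new bond would be only partly formed, so the transition state should be early.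

Three things to check, then: how long the new bond is at the saddle point, how high that saddle stands, and what the saddle looks like.

The saddle point itself comes first. The optimised structure has a single imaginary frequency of 263i cm-1, and the path has a single stage. On the new ring bond, the computed saddle point has an N4-N5 distance of 2.01 Å at the transition state, and the forecast of 1.95 Å for N4-N5 proved 0.06 Å too short, which counts as a hit. For scale, the closed ring has an N4-N5 distance of 1.35 Å at the product end of the path.

Next, the height of the saddle, and the convention has to come in here: here the level is ωB97M-V/def2-TZVP//B3LYP-D3(BJ)/def2-SVP in the gas phase, energies are told in electronic energy with zero-point energy and a barrier is measured from the reactant at its lowest located minimum, save where something else is named. With that settled, with the saddle point and the minima on both sides kept as optimised at B3LYP-D3(BJ)/def2-SVP, the barrier in electronic energy with zero-point energy above the reactant at its lowest located minimum in the gas phase comes to 19.1 kcal/mol at B3LYP-D3(BJ)/def2-SVP, 19.2 kcal/mol at B3LYP-D3(BJ)/def2-TZVP, 21.3 kcal/mol at M06-2X/6-311+G(d,p), 20.5 kcal/mol at ωB97X-D/def2-SVP and 19.0 kcal/mol at ωB97M-V/def2-TZVP. The blind forecast of 24.0 kcal/mol for the barrier in electronic energy with zero-point energy above the reactant at its lowest located minimum at ωB97M-V/def2-TZVP//B3LYP-D3(BJ)/def2-SVP in the gas phase proved 5.0 kcal/mol too high. The balance of the whole step is a -4.7 kcal/mol reaction energy in electronic energy with zero-point energy between the reactant and the product, each at its lowest located minimum at ωB97M-V/def2-TZVP//B3LYP-D3(BJ)/def2-SVP in the gas phase.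

Then the continuum treatments, one at a time. For the first, the barrier, counted from the reactant at its lowest located minimum, falls by 1.3 kcal/mol on the way from the gas phase into a conductor-like polarizable continuum model of acetonitrile, at B3LYP-D3(BJ)/def2-SVP, in electronic energy. Next in the series, the barrier, counted from the reactant at its lowest located minimum, falls by 2.0 kcal/mol on the way from the gas phase into the SMD (solvation model based on density) continuum model of acetonitrile, at B3LYP-D3(BJ)/def2-SVP, in electronic energy. Third, the barrier, counted from the reactant at its lowest located minimum, moves by 0.7 kcal/mol on the way from the gas phase into a conductor-like polarizable continuum model of toluene, at B3LYP-D3(BJ)/def2-SVP, in electronic energy: the two values count as about the same. Fourth, the barrier, counted from the reactant at its lowest located minimum, falls by 1.3 kcal/mol on the way from the gas phase into the SMD (solvation model based on density) continuum model of toluene, at B3LYP-D3(BJ)/def2-SVP, in electronic energy.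

The remaining question is the look of the saddle point, and for that the electrons need a yardstick: by bond order is meant the Wiberg bond order in the IAO basis, by charge the IAO charge, at B3LYP-D3(BJ)/def2-SVP. On the ring nitrogen, the calculation has -0.33 e on N4 at the reactant end of the path and -0.20 e on N4 at the transition state. On the end of the chain it has -0.14 e on N5 at the reactant end of the path and -0.08 e on N5 at the transition state. Across the forming ring, the saddle point carries an N4-N5 bond order of 0.43, a C9-N3 bond order of 1.16 and an N1-N5 bond order of 2.10. As a share of the whole change, N4-N5 has covered 35% of the way to its product bond order. The blind forecast that the transition state would be early holds: the transition state is early.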